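`C[C:1]#[N+:7][CH2-:5].C[C:6](C1CCC1)=[CH2:9]>>C[C:1]1=[N:7][CH2:5][C@@:6](C)(C2CCC2)[CH2:9]1`

`C[C:1]#[N+:7][CH2-:5].COC(=O)C[C:6](C)=[CH2:9]>>COC(=O)C[C@@:6]1(C)[CH2:5][N:7]=[C:1](C)[CH2:9]1`

One class holds both reactions shown: taken from left to right as drawn, either one is a 1,3-dipolar cycloaddition of a nitrile ylide to an alkene.

The cyclobutyl member and the (methoxycarbonyl)methyl member share one left-hand partner, the nitrile ylide `[CH2-:5][N+:7]#[C:1]C`, whose C1 carries a methyl group and is triply bonded to N7, and whose C5 is a methylene end bonded to N7. N7 bears the positive formal charge and C5 the negative one. The second molecule on the left is in each case an alkene, `[CH2:9]=[C:6](C)C1CCC1` for the cyclobutyl member and `[CH2:9]=[C:6](C)CC(=O)OC` for the (methoxycarbonyl)methyl member, with the methylene end C9 double-bonded to C6, and C6 carrying a methyl group and one other group. On the right-hand side stands a single neutral molecule, `C[C:1]1=[N:7][CH2:5][C@@:6](C)(C2CCC2)[CH2:9]1` or `COC(=O)C[C@@:6]1(C)[CH2:5][N:7]=[C:1](C)[CH2:9]1`, with a five-membered ring that holds one nitrogen atom. In both members, C1-C9 and C5-C6 are new bonds, the C9-C6 double bond drops to a single bond, and the carbon-nitrogen triple bond is gone while a carbon-nitrogen double bond stands in the ring. The formal charges are gone as well. The changed group stands on C6, an atom whose bonds change, on both sides: in the cyclobutyl member it is a four-membered carbon ring joined through one ring carbon, and in the (methoxycarbonyl)methyl member a methylene carbon on C6 that carries the ester group, one atom further off.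

Structures are not part of the comparison: reactants and products are the gas-phase ones in both media; what is compared throughout is the electronic reaction energy at B3LYP-D3(BJ)/def2-SVP; right-hand side less left-hand side, taken between the separate, relaxed molecules of the two sides: that is either member's reaction energy; lower means further towards the negative; at 1.0 kcal/mol or less apart, two reaction energies are too close to call.

Taken in the gas phase, the reaction energy is -70.3 kcal/mol in the cyclobutyl member's case and -73.6 kcal/mol in the (methoxycarbonyl)methyl member's, so that the (methoxycarbonyl)methyl member lies 3.3 kcal/mol lower.

For the reaction energy in a conductor-like polarizable continuum model of acetonitrile the calculation returns -70.3 kcal/mol for the cyclobutyl member and -73.0 kcal/mol for the (methoxycarbonyl)methyl member; the difference comes to 2.7 kcal/mol, and the lower value belongs to the (methoxycarbonyl)methyl member.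

The difference, the (methoxycarbonyl)methyl member's reaction energy less the cyclobutyl member's, is what a formal exchange would cost or give: the (methoxycarbonyl)methyl member's reaction forwards together with the cyclobutyl member's backwards.

From the gas phase to the conductor-like model of acetonitrile, 0.0 kcal/mol is the shift of the cyclobutyl member's reaction energy and +0.6 kcal/mol that of the (methoxycarbonyl)methyl member's; with its sign, the difference is -3.3 kcal/mol before and -2.7 kcal/mol after the change, 0.6 kcal/mol apart.

For this class the count runs over 328 pairs, which draw on 315 reactions: the median shift of a reaction energy is 0.5 kcal/mol in size, the median change of a difference 0.4 kcal/mol; eight in ten differences change by 0.7 kcal/mol or less; ranking is possible in the gas phase for 225 pairs: in the conductor-like model of acetonitrile the ranking comes out the same in 216, opposite in none, too close to call in 9; this pair is one of the pairs counted for the class.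

If a further pair from the class is to be judged, carry the difference in the gas phase over unchanged; eight times out of ten the difference in the conductor-like model of acetonitrile lies within 0.7 kcal/mol of that; of the 225 ranked pairs the ranking survives in 216; a difference changes by 0.4 kcal/mol in the median, a reaction energy on its own shifts by 0.5 kcal/mol: more, though not twice as much; the accuracy of the continuum model is not what these counts test.

Carried over unchanged, this pair's difference would be off by 0.6 kcal/mol, within the 0.7 kcal/mol allowed; and the (methoxycarbonyl)methyl member keeps the lower reaction energy from the gas phase to the conductor-like model of acetonitrile.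

How often such an estimate holds was counted on some computed cases of the class; for further cases it may hold less often.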